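`CC[N+:1](=[CH2:6])[O-:2].FC(F)(F)[N:3]=[CH2:7]`

Which bonds change when this nitrone meets this imine, and how high is the barrier of the step?

The bonds change in a ring of five reacting atoms at the saddle point, C6, N1, O2, N3 and C7, and the reaction as drawn is `CC[N+:1](=[CH2:6])[O-:2].FC(F)(F)[N:3]=[CH2:7]>>CC[N:1]1[CH2:6][CH2:7][N:3](C(F)(F)F)[O:2]1`.

As drawn, from left to right, this step is a 1,3-dipolar cycloaddition of a nitrone to an imine. This way round is one of two ways in which these two partners could add; calculation alone does not settle which way such partners take in an experiment.

Start with the nitrone. N1 carries the ethyl group and a formal positive charge, it is double-bonded to the methylene carbon C6, and it also holds O2, which carries a formal negative charge. In the imine, N3 carries the trifluoromethyl group and is double-bonded to the methylene carbon C7. Two bonds form: C6-C7 joins the two methylene carbons, and O2-N3 joins the oxygen of the nitrone to the nitrogen of the imine. C6-N1 drops to a single bond, and C7-N3 drops to a single bond. The product is neutral, and its new ring has O2 bonded to both N1 and N3.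

B3LYP-D3(BJ)/def2-SVP, gas phase, for energies, geometries and harmonic frequencies alike; in this class two molecules meet at the saddle point, and both barriers count from the separated molecules. The path computed for this step runs through the endo saddle point, though the exo one is lower in energy. A barrier with zero-point energy is the electronic barrier plus the change in the energy that vibrations retain at absolute zero. This step's barrier: 7.3 kcal/mol in electronic energy, 8.9 kcal/mol with zero-point energy; the correction is +1.6 kcal/mol. In the 65 steps counted for this class the median correction is +2.0 kcal/mol, four in five from +1.6 kcal/mol to +2.2 kcal/mol; this step's correction lies at the lower end of that range. Once 2.0 kcal/mol was added, the electronic barrier came within the margin, 0.4 kcal/mol, of the barrier with zero-point energy in at least four of five counted steps; estimate a further step likewise. Applied here the rule yields 9.3 kcal/mol, the calculation 8.9 kcal/mol; that leaves 0.4 kcal/mol, which is inside the margin.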